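`O=[C:7]1[O:1][CH2:2][C@H:9]1OC(F)(F)F>>O=[C:7]=[O:1].FC(F)(F)O[CH:9]=[CH2:2]`

`O=[C:7]1[O:1][CH2:2][C@H:9]1C(F)(F)F>>O=[C:7]=[O:1].FC(F)(F)[CH:9]=[CH2:2]`

The two reactions drawn here belong to one class: read from left to right, each is a loss of carbon dioxide from a beta-lactone ([2+2] cycloreversion to an alkene).

The two structures differ at one place, the group on C9: the trifluoromethoxy member carries a trifluoromethoxy group there, joined to the ring through its oxygen, and the trifluoromethyl member carries a trifluoromethyl group, joined through its carbon. Everything else in the two reactants is the same. Each reactant is a four-membered ring of C7, O1, C2 and C9. C7 is the carbonyl carbon, with its carbonyl oxygen outside the ring, O1 is the ring oxygen, C2 is a methylene carbon, and C9 is a ring carbon with one hydrogen. In both reactions two ring bonds break, C9-C7 and C2-O1, and these stand on opposite sides of the ring. No bond forms between atoms that were apart. O1-C7 rises to a double bond, and C9-C2 rises to a double bond. The varied group stands directly on C9, an atom with a bond that breaks, and it stays there in the product. One product of both reactions is carbon dioxide, built from C7, O1 and the carbonyl oxygen. The other is an alkene with C2 as its methylene end and C9 as the carbon that bears the group.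

A gap is called only where it is larger than 1.0 kcal/mol; every barrier below is computed at B3LYP-D3(BJ)/def2-SVP in the gas phase; the two barriers have the same kind of zero: the reactant at its lowest located minimum; no structure is optimised anew for the other kind of energy: geometries and harmonic frequencies are those of B3LYP-D3(BJ)/def2-SVP; the free energies are for 298.15 K, each molecule taken as an ideal gas at 1 atm.

In electronic energy, the trifluoromethoxy member has a barrier of 43.1 kcal/mol and the trifluoromethyl member one of 39.9 kcal/mol, a gap of 3.2 kcal/mol with the trifluoromethyl member as the lower.

In free energy the calculation gives 40.1 kcal/mol for the trifluoromethoxy member and 36.5 kcal/mol for the trifluoromethyl member; between the two lies a gap of 3.6 kcal/mol, the trifluoromethyl member being the lower.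

With the change of the kind of energy the trifluoromethoxy member's barrier moves by -3.0 kcal/mol and the trifluoromethyl member's by -3.4 kcal/mol; with its sign, as the trifluoromethyl member's barrier less the trifluoromethoxy member's, the gap reads -3.2 kcal/mol and then -3.6 kcal/mol: a move of 0.4 kcal/mol.

Across 196 counted pairs of 106 reactions in this class, the median size of a barrier's move is 3.1 kcal/mol, that of a gap's move 0.3 kcal/mol; 0.7 kcal/mol or less is the move of eight gaps in ten; where the gap is called in electronic energy, in 151 pairs, the order holds in free energy in 142, turns in none and is too close to call in 9; the count takes in this pair too.

If a further pair of this class is in question, the gap in electronic energy carries over to free energy as it is, within 0.7 kcal/mol in eight cases of ten; the barriers themselves move at least twice as far: 3.1 kcal/mol in the median against 0.3 kcal/mol; what is counted is what the change of the kind of energy does to a pair's gap, not the error of the harmonic treatment.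

This pair's gap moves by 0.4 kcal/mol, within the allowance of 0.7 kcal/mol; the order of the two holds, with the trifluoromethyl member the lower in electronic energy as in free energy.

How often such an estimate holds was counted on some computed cases of the class; for further cases it may hold less often.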